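Could you walk me through this step, atom by atom?

Gladly, and we begin at the reacting atoms, with the groups they carry. The reactant is `COC(=O)[c:7]1[n:5][n:8][n:1](-c2cccc(OC)c2)[n:2]1`, a five-membered ring of one carbon and four nitrogens. C7, the ring carbon, carries a methyl ester group through its carbonyl carbon, and N1 carries a phenyl ring with a methoxy group in the meta position. The full step, with its labels, is `COC(=O)[c:7]1[n:5][n:8][n:1](-c2cccc(OC)c2)[n:2]1>>COC(=O)[C:7]#[N+:2][N-:1]c1cccc(OC)c1.[N:5]#[N:8]`. As drawn, from left to right, this step is a loss of dinitrogen from a 2-substituted tetrazole to a nitrile imine.

Now look at the ring itself. C7 sits between N2 and N5, and N1 sits between N2 and N8. N5 and N8 are neighbours and carry no substituent on either side of the step. Two bonds of the ring break: C7-N5 and N1-N8. The pair N5 and N8 leaves as `[N:5]#[N:8]`, dinitrogen, in which N8-N5 is a triple bond. The other product is `COC(=O)[C:7]#[N+:2][N-:1]c1cccc(OC)c1`, an open chain of C7, N2 and N1. In that chain C7-N2 is a triple bond, N2 bears a formal positive charge and N1 a formal negative charge, and these two charges cancel, as the reactant is drawn uncharged. No bond on the product side joins a pair of atoms that were apart in the reactant: each triple bond lies between atoms that were already neighbours in the ring. C7 has three bonded neighbours in the ring and two in the chain, N2 and the carbonyl carbon. N1 likewise has three in the ring and two in the chain, N2 and the phenyl carbon.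

Only the level of the energy changes: the geometries are those of B3LYP-D3(BJ)/def2-SVP; all energies are electronic energies in the gas phase; a reaction energy is the difference between the separate, relaxed molecules of the two sides.

From M06-2X/def2-TZVP to ωB97M-V/def2-TZVP this step's reaction energy goes from 16.4 kcal/mol to 20.2 kcal/mol: a shift of +3.8 kcal/mol.

For this class (274 counted steps), the median shift is +3.6 kcal/mol and eight of ten fall between +3.0 kcal/mol and +5.4 kcal/mol; among those counted, this step lies inside that span.

As to a further step of the class, its reaction energy at M06-2X/def2-TZVP plus 3.6 kcal/mol stands for the one at ωB97M-V/def2-TZVP, usually to within 1.8 kcal/mol, that span's farthest reach from its median; what the margin covers is the shift's spread among the counted steps, not the error of either level.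

Applied to this step, the rule turns 16.4 kcal/mol into 20.0 kcal/mol (plus 3.6 kcal/mol); the calculation at ωB97M-V/def2-TZVP has 20.2 kcal/mol; 0.2 kcal/mol apart, inside the margin.

How often such an estimate holds was counted on some computed cases of the class; for further cases it may hold less often.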